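In both reactions the reacting atoms lie along one open carbon chain, and the group under study stands on a carbon of that chain. The ethoxycarbonyl member is drawn as `CCOC(=O)/[C:5]([CH:6]=[CH2:4])=[CH:10]/[CH:11]=[CH:9]\[CH3:7]>>CCOC(=O)[C:5](=[CH:6]/[CH3:4])/[CH:10]=[CH:11]\[CH:9]=[CH2:7]`, the 4-cyanophenyl member as `N#Cc1ccc(/[C:5]([CH:6]=[CH2:4])=[CH:10]/[CH:11]=[CH:9]\[CH3:7])cc1>>N#Cc1ccc([C:5](=[CH:6]/[CH3:4])/[CH:10]=[CH:11]\[CH:9]=[CH2:7])cc1`. H7 moves from the methyl carbon C7 to the methylene end C4: H7-C7 breaks and H7-C4 forms in the same step. Along the chain between these two carbons, C7-C9, C11-C10 and C5-C6 rise to double bonds, while C9-C11, C10-C5 and C6-C4 drop to single bonds.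

The one change sits on C5, which carries the ethoxycarbonyl group in one member and the 4-cyanophenyl group in the other. C5 neither gives up nor takes the migrating hydrogen, yet two of the bonds that change order, C10-C5 and C5-C6, end on it. C6 alone separates C5 from C4, while C10, C11 and C9 separate it from C7. What does exchanging the group on C5 do to the barrier? Does the hydrogen stand differently between its two carbons at the saddle point? And where does each step end?

What follows is electronic energy at ωB97M-V/def2-TZVP on geometries from B3LYP-D3(BJ)/def2-SVP in the gas phase wherever nothing else is named, with each barrier counted from the reactant at its lowest located minimum. In the calculation, from the ethoxycarbonyl member to the 4-cyanophenyl member the barrier in electronic energy above the reactant at its lowest located minimum at ωB97M-V/def2-TZVP//B3LYP-D3(BJ)/def2-SVP in the gas phase goes up by 1.9 kcal/mol, from 25.8 kcal/mol to 27.7 kcal/mol.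

The bonds to look at next are the two that carry the hydrogen, H7-C4 on the side of the group and then H7-C7. Bond orders are Wiberg bond orders in the IAO basis, at B3LYP-D3(BJ)/def2-SVP. Taking these two bonds as a pair, H7-C4 at the transition state of the ethoxycarbonyl member, 1.37 Å, and H7-C7, 1.37 Å, are about the same, and H7-C7 and H7-C4 are about equally far along at the transition state of the ethoxycarbonyl member. Turning to the other group, H7-C4 at the transition state of the 4-cyanophenyl member, 1.37 Å, and H7-C7, 1.37 Å, are about the same, and H7-C7 and H7-C4 are about equally far along at the transition state of the 4-cyanophenyl member. Set side by side, the two members are about the same in the H7-C4 distance, the H7-C7 distance, the mean share of their change in bond order that the two forming and breaking bonds have made and the synchronicity, all at the transition state. As for the place of the saddle point on the path, the transition state is central in both members.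

In the product the former H7 sits on C4, and C5, with its group, is double-bonded to C6. For the end of the step, the reaction energy in electronic energy between the separate, relaxed molecules of the two sides at ωB97M-V/def2-TZVP//B3LYP-D3(BJ)/def2-SVP in the gas phase for the ethoxycarbonyl member, -2.1 kcal/mol, is lower than that for the 4-cyanophenyl member, 0.8 kcal/mol. For comparison, the ethoxycarbonyl member has a 20.7 kcal/mol barrier in electronic energy above the reactant at its lowest located minimum at B3LYP-D3(BJ)/def2-SVP in the gas phase for the ethoxycarbonyl member, and the other member shows a 21.7 kcal/mol barrier in electronic energy above the reactant at its lowest located minimum at B3LYP-D3(BJ)/def2-SVP in the gas phase for the 4-cyanophenyl member.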